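Let us start with what stands on the board. The methyl member is `C[n:8]1[cH:5][cH:9][cH:3][c:7]1N`, the hydrogen member is `N[c:7]1[cH:3][cH:9][cH:5][nH:8]1`. Each is a five-membered ring with an amino group on C7 and the ring nitrogen N8 next to it. H9 leaves C9 and goes to the neighbouring C3: C9-H9 breaks, C3-H9 forms, and the three atoms make up a three-membered ring at the transition state. As drawn, the product `C[N:8]1[CH:5]=[C-:9][CH2:3][C+:7]1N` carries a formal positive charge on C7 and a formal negative one on C9. The one thing that varies is the group on N8. N8 takes part in neither the forming nor the breaking bond; it is bonded to C7, which in turn is bonded to C3.

What would one expect from that alone? The forecaster reasoned that positive charge would already be building at C7 when the hydrogen bridges the two carbons. It reasoned that N8 would feed its lone pair into that centre, and that a methyl group on N8 would help the donation along. The forecaster thought that the same help would be spread thin in the starting ring. It expected the negative end to feel next to nothing of the change.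

Now we need energies, and the convention first: what follows is electronic energy at ωB97M-V/def2-TZVP on geometries from B3LYP-D3(BJ)/def2-SVP in the gas phase wherever nothing else is named, with each barrier counted from the minimum at the reactant end of the path. At this level of theory the barrier of the methyl member lies 1.9 kcal/mol below that of the hydrogen member. On the direction, the forecast that the methyl member would have the lower barrier holds: the barrier for the methyl member, 79.9 kcal/mol, is lower than that for the hydrogen member, 81.8 kcal/mol. On the size, the forecast of 1.5 kcal/mol for the gap by which the methyl member would lie below the other came out 0.4 kcal/mol too small, which counts as a hit.

Next we look at the two transition states. A word on terms: by bond order is meant the Wiberg bond order in the IAO basis, at B3LYP-D3(BJ)/def2-SVP. C3 sits beside C7, and we ask about its new bond to begin with: in this calculation C3-H9 has made 57% of its change in bond order at the transition state of the methyl member, and C9-H9 has made 64% of its change in bond order. Setting the two members side by side, the calculation finds that the two members are about the same in the mean share of their change in bond order that the two forming and breaking bonds have made, the share of its change in bond order that C3-H9 has made, the share of its change in bond order that C9-H9 has made and the synchronicity, all at the transition state. As for position along the path, at this level the transition state is late in both members.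

That leaves the end of the step. The calculation finds that the reaction energy in electronic energy between the minima at the two ends of the path at ωB97M-V/def2-TZVP//B3LYP-D3(BJ)/def2-SVP in the gas phase for the hydrogen member, 66.1 kcal/mol, is higher than that for the methyl member, 63.8 kcal/mol. What comes along with the barrier in this pair?

In this pair the lower barrier at ωB97M-V/def2-TZVP goes with the lower reaction energy between the minima at the two ends of the path.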